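`CO[C:6]([O:4][C@@H:5](C1CC1)[CH:8]=[CH2:9])=[CH2:7]>>CO[C:6](=[O:4])[CH2:7][CH2:9]/[CH:8]=[CH:5]/C1CC1` is the cyclopropyl member and `CO[C:6]([O:4][C@H:5](c1ccc(O)cc1)[CH:8]=[CH2:9])=[CH2:7]>>CO[C:6](=[O:4])[CH2:7][CH2:9]/[CH:8]=[CH:5]/c1ccc(O)cc1` is the 4-hydroxyphenyl member. One class holds both reactions shown: taken from left to right as drawn, either one is a Claisen-type [3,3]-sigmatropic rearrangement of an allyl vinyl or allyl aryl ether, sulfide or amine.

One change separates the two: the group on C5 is a cyclopropyl ring in the cyclopropyl member and a 4-hydroxyphenyl ring in the 4-hydroxyphenyl member. The left-hand side of both reactions is one molecule, an ether. O4 links C5 to C6. C6 carries a methoxy group and a double bond to the methylene end C7, and C5 carries the varied group, a hydrogen and a vinyl unit, in which C8 is doubly bonded to the end carbon C9. The right-hand side of both is again one molecule, a methyl ester with an alkene in its chain. The new bond is C7-C9, which links the two methylene ends. The bond lost is O4-C5. C6-O4 rises to a double bond, which makes C6 the carbonyl carbon of the ester. C5-C8 rises to a double bond, drawn trans. C7-C6 drops to a single bond, and C8-C9 drops to a single bond. The varied group sits directly on C5, an atom whose bonds change, on both sides: on the left C5 holds O4 and C8, and on the right it is an alkene carbon. The hydroxy group of the 4-hydroxyphenyl ring stands on the ring carbon opposite the one bonded to C5, away from the atoms whose bonds change.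

Right-hand side less left-hand side, taken between the reactant and the product, each at its lowest located minimum: that is either member's reaction energy; the structures of reactants and products were optimised once, at B3LYP-D3(BJ)/def2-SVP, and both levels use them; what is compared throughout is the electronic reaction energy in the gas phase; reaction energies are ranked with their signs, the more negative being the lower, and not ranked at 1.0 kcal/mol or less apart. The reaction energies at B3LYP-D3(BJ)/def2-SVP are -36.7 kcal/mol (the cyclopropyl member) and -38.6 kcal/mol (the 4-hydroxyphenyl member): the 4-hydroxyphenyl member is lower in reaction energy by 1.9 kcal/mol. The cyclopropyl member has a reaction energy of -36.8 kcal/mol at ωB97M-V/def2-TZVP, the 4-hydroxyphenyl member one of -37.5 kcal/mol; the two differ by 0.7 kcal/mol: too close to call. The difference, the 4-hydroxyphenyl member's reaction energy less the cyclopropyl member's, is itself a reaction energy: that of a formal exchange, the 4-hydroxyphenyl member's reaction run forwards and the cyclopropyl member's run backwards. Between B3LYP-D3(BJ)/def2-SVP and ωB97M-V/def2-TZVP the shifts in reaction energy are -0.1 kcal/mol for the cyclopropyl member, +1.1 kcal/mol for the 4-hydroxyphenyl member; that takes the difference from -1.9 kcal/mol to -0.7 kcal/mol: a change of 1.2 kcal/mol. For this class the count runs over 1,459 pairs, which draw on 1,490 reactions: by size, reaction energies shift by 1.1 kcal/mol in the median and differences change by 0.7 kcal/mol; eight in ten differences change by no more than 1.5 kcal/mol; ranking is possible at B3LYP-D3(BJ)/def2-SVP for 1,071 pairs: at ωB97M-V/def2-TZVP the ranking comes out the same in 929, opposite in 1, too close to call in 141; this pair was itself counted. For one more pair from the class, the difference at B3LYP-D3(BJ)/def2-SVP is kept as the estimate at ωB97M-V/def2-TZVP, with 1.5 kcal/mol either way covering eight cases out of ten; the lower member stays the lower in 929 of 1,071 pairs that can be ranked; the 0.7 kcal/mol of a difference compares with 1.1 kcal/mol for a reaction energy on its own: larger, though not double; what is measured is the change of level, not the error of either level. The rule, applied to this pair, misses by 1.2 kcal/mol, within the 1.5 kcal/mol allowed; the 4-hydroxyphenyl member lies lower at B3LYP-D3(BJ)/def2-SVP, while at ωB97M-V/def2-TZVP no lower member can be named.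

How often such an estimate holds was counted on some computed cases of the class; for further cases it may hold less often.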